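`C/[N:3]=[N+:5](\C)[N-:4]C(=O)C(F)(F)F.C=CC[CH:9]=[CH2:7]`

N4 of `C/[N:3]=[N+:5](\C)[N-:4]C(=O)C(F)(F)F` carries the trifluoroacetyl group, and N3 and N5 each carry a methyl group. In `C=CC[CH:9]=[CH2:7]`, C7 is a methylene end and C9 carries an allyl chain. The step as drawn is `C/[N:3]=[N+:5](\C)[N-:4]C(=O)C(F)(F)F.C=CC[CH:9]=[CH2:7]>>C=CC[C@H:9]1[N:4](C(=O)C(F)(F)F)[N:5](C)[N:3](C)[CH2:7]1`.

As drawn, from left to right, this step is a 1,3-dipolar cycloaddition of an azimine to an alkene.

What changes in the drawing? N3-C7 and N4-C9 form, while C7-C9 and N3-N5 each drop to a single bond. A ring of five atoms closes: C9, N4, N5, N3 and C7.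

How hard should the step be, judged from these structures alone? The forecaster reasoned that the trifluoroacetyl group would drain electron density from N4. It expected the alkene's filled pi orbital to donate into the dipole's empty orbital. It reasoned that an unactivated terminal alkene would not donate strongly, and that the barrier should suffer for it. It judged the azimine to be an intrinsically reactive dipole.

And how much energy should the step release? The forecaster reasoned that two carbon-nitrogen sigma bonds would replace one carbon-carbon pi bond and the delocalized pi system of the dipole. It thought that a dipole of three nitrogens would store a good deal of energy. It concluded that the step should run downhill.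

So how high is the barrier? Unless something else is named, an energy here is an electronic energy at ωB97M-V/def2-TZVP on geometries from B3LYP-D3(BJ)/def2-SVP in the gas phase, and a barrier is counted from the separated molecules. The calculation reaches a 12.5 kcal/mol barrier in electronic energy above the separated molecules at ωB97M-V/def2-TZVP//B3LYP-D3(BJ)/def2-SVP in the gas phase. The blind forecast of 18.0 kcal/mol for the barrier in electronic energy above the separated molecules at ωB97M-V/def2-TZVP//B3LYP-D3(BJ)/def2-SVP in the gas phase was 5.5 kcal/mol too high.

What happens to that number as the kind of energy changes? Vibration comes in next, with a 13.9 kcal/mol barrier in electronic energy with zero-point energy above the separated molecules at ωB97M-V/def2-TZVP//B3LYP-D3(BJ)/def2-SVP in the gas phase. The enthalpy of activation is the enthalpy of the saddle point minus that of the separated molecules, which adds thermal energy and a pressure-volume term to the zero-point-corrected energy. For this quantity the saddle point stands at a 13.1 kcal/mol barrier in enthalpy above the separated molecules at ωB97M-V/def2-TZVP//B3LYP-D3(BJ)/def2-SVP in the gas phase. The next kind brings a 28.0 kcal/mol barrier in free energy (harmonic, 1 atm) above the separated molecules at ωB97M-V/def2-TZVP//B3LYP-D3(BJ)/def2-SVP in the gas phase. The low modes come next, with a 28.2 kcal/mol barrier in free energy (low modes after Grimme, 1 atm) above the separated molecules at ωB97M-V/def2-TZVP//B3LYP-D3(BJ)/def2-SVP in the gas phase. The standard state is the last choice, and it gives a 26.1 kcal/mol barrier in free energy (harmonic, 1 M) above the separated molecules at ωB97M-V/def2-TZVP//B3LYP-D3(BJ)/def2-SVP in the gas phase beside a 26.3 kcal/mol barrier in free energy (low modes after Grimme, 1 M) above the separated molecules at ωB97M-V/def2-TZVP//B3LYP-D3(BJ)/def2-SVP in the gas phase.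

And what does the method do, on unchanged geometries? With the saddle point and the minima on both sides kept as optimised at B3LYP-D3(BJ)/def2-SVP, the barrier in electronic energy above the separated molecules in the gas phase comes to 4.1 kcal/mol at B3LYP-D3(BJ)/def2-SVP, 14.6 kcal/mol at B3LYP/6-31G(d), 3.4 kcal/mol at B3LYP-D3(BJ)/6-31G(d), 6.5 kcal/mol at M06-2X/6-31G(d) and 12.5 kcal/mol at ωB97M-V/def2-TZVP. Taken one at a time, set against B3LYP-D3(BJ)/def2-SVP, B3LYP/6-31G(d)//B3LYP-D3(BJ)/def2-SVP raises the barrier, counted from the separated molecules, by 10.6 kcal/mol, both in electronic energy in the gas phase. Next, set against B3LYP-D3(BJ)/def2-SVP, B3LYP-D3(BJ)/6-31G(d)//B3LYP-D3(BJ)/def2-SVP moves the barrier, counted from the separated molecules, by 0.7 kcal/mol, which counts as about the same, both in electronic energy in the gas phase. Last, set against B3LYP-D3(BJ)/def2-SVP, M06-2X/6-31G(d)//B3LYP-D3(BJ)/def2-SVP raises the barrier, counted from the separated molecules, by 2.5 kcal/mol, both in electronic energy in the gas phase.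

Where does the step lead? The step has a reaction energy of -45.1 kcal/mol in electronic energy between the separate, relaxed molecules of the two sides at ωB97M-V/def2-TZVP//B3LYP-D3(BJ)/def2-SVP in the gas phase. The blind forecast of -30.0 kcal/mol for the reaction energy in electronic energy between the separate, relaxed molecules of the two sides at ωB97M-V/def2-TZVP//B3LYP-D3(BJ)/def2-SVP in the gas phase was 15.1 kcal/mol too high. It also has a reaction energy of -37.1 kcal/mol in electronic energy between the minima at the two ends of the path at ωB97M-V/def2-TZVP//B3LYP-D3(BJ)/def2-SVP in the gas phase. The path shows a reaction energy of -34.3 kcal/mol in electronic energy between the minima at the two ends of the path at B3LYP-D3(BJ)/def2-SVP in the gas phase.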